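Which bonds change between the reacting atoms of `COC(OC)[C@@H:4]([C:6](C)=[O:2])[SiH:1](C)C>>COC(OC)/[CH:4]=[C:6](/C)[O:2][SiH:1](C)C`, and what does each of those atoms bear on either side?

The step drawn here, read from left to right, is a 1,3-shift of a silyl group from carbon to oxygen.

The bond to be made is Si1-O2, and the bond to be broken is Si1-C4. In the same step, C4-C6 rises to a double bond and C6-O2 drops to a single bond.

The reactant is a ketone. C6 is its carbonyl carbon: it bears O2 by a double bond, one methyl group and C4. C4 is a stereocentre as drawn, with four different neighbours: Si1, C6, one hydrogen, and a carbon that carries two methoxy groups. That carbon takes part in none of the bond changes. Si1 bears one hydrogen and two methyl groups beside its bond to C4, and these three substituents remain on it in the product. O2 is a terminal oxygen in the reactant, and the four reacting atoms form the open chain Si1, C4, C6, O2.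

The product is a silyl enol ether. New in it are the Si1-O2 bond and the double bond between C4 and C6. O2 now bears C6 and Si1. C4 bears its hydrogen and the carbon with the two methoxy groups, and the stereocentre at C4 is gone. C6 keeps its methyl group, and the drawn double bond places that methyl group trans to the methoxy-bearing carbon on C4.

Both barriers count from the reactant at its lowest located minimum, at B3LYP-D3(BJ)/def2-SVP in the gas phase, with geometries and harmonic frequencies of that level; in this class one molecule passes through the saddle point.

Zero-point energy is what a molecule's vibrations keep at absolute zero; a barrier takes in its change from starting point to saddle point.

This reaction's barrier: 34.7 kcal/mol in electronic energy, 34.2 kcal/mol with zero-point energy; the correction is -0.5 kcal/mol.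

Four in five of 135 counted reactions of the class show a correction from -1.2 kcal/mol to -0.8 kcal/mol, median -1.0 kcal/mol.

A margin of 0.2 kcal/mol around the electronic barrier less 1.0 kcal/mol took in at least four in five of these reactions: keep it for a further reaction.

What the median correction gives here, 33.7 kcal/mol, misses the computed 34.2 kcal/mol by 0.5 kcal/mol: outside the margin.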